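Start with the ring of atoms in which the bonds change, and take the reaction as drawn: `N#Cc1ccc([C@@H:7]2[CH:1]=[CH:8][CH2:5][O:3][S@@:4]2=O)cc1>>N#Cc1ccc(/[CH:7]=[CH:1]/[CH:8]=[CH2:5])cc1.O=[S:4]=[O:3]`. What stands on the left? The reactant, `N#Cc1ccc([C@@H:7]2[CH:1]=[CH:8][CH2:5][O:3][S@@:4]2=O)cc1`, holds a six-membered ring of C7, C1, C8, C5, O3 and S4, closed by the bond from S4 to C7. And on the right? Two molecules: the diene `C=C/C=C/c1ccc(C#N)cc1` and sulfur dioxide, `O=S=O`. As drawn, from left to right, this step is a retro-hetero-Diels-Alder loss of sulfur dioxide from a sultine to a diene.

Now walk round the ring with me. C7 carries one hydrogen and the aryl group, a benzene ring with a cyano group para to C7. C1 and C8 carry one hydrogen each and share the carbon-carbon double bond of the ring. C5 is a methylene carbon, bonded to O3. O3 bears no substituent: it simply links C5 and S4. S4 carries a further oxygen, doubly bonded and outside the ring. You will also see that C7 and S4 are both drawn as stereocentres.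

Which bonds change? Two bonds break: C7-S4 and C5-O3. No bond forms between atoms that were unbonded in the reactant. Four further bonds change their order. C7-C1 rises to a double bond, and C8-C5 rises to a double bond. C1-C8 drops to a single bond. O3-S4 rises to a double bond.

Where do the atoms end up? S4 leaves with O3 and its outer oxygen, and these three atoms make up the sulfur dioxide. C7, C1, C8 and C5 remain as a chain of four carbons, which is the diene, with the aryl group on C7 and a methylene end at C5. The C7-C1 double bond of the product is drawn trans.

What lies between the two ends? At the saddle point the reacting atoms form a ring of six atoms, and the shape is endo. And how far have C7-S4 and C5-O3 come at that point, and how high is the climb to it?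

A bond's progress is the share made of its change in Wiberg bond order from end to end of the path; the energies, electronic, in the gas phase, at B3LYP-D3(BJ)/def2-SVP, count from the minimum at the reactant end of the path. The barrier comes to 18.1 kcal/mol, the reaction energy to +6.0 kcal/mol. The saddle point in numbers: C7-S4 2.39 Å (bond order 0.33) and C5-O3 1.89 Å (bond order 0.46). 56%: so far, on the mean, the two breaking bonds have come at the saddle point; over 134 steps of the class, computed alike, the median is 55%, and the middle eight tenths run from 52% to 57%: this step lies at the upper edge of that span, within a point of its end. These steps split at their median reaction energy, +6.8 kcal/mol: the less uphill half has its saddle points at a median of 54%, the other half at 56%: in this class the bonds have come less far at the saddle points of the less uphill steps; this step is of the less uphill half. Beside two other classes computed alike, from the most downhill on, each with its median reaction energy and the median of how far the bonds have come at its saddle points: 252 steps of the kind a 1,3-dipolar cycloaddition of a diazo compound to an alkyne: -44.3 kcal/mol, 26%; 57 steps of the kind a 1,3-dipolar cycloaddition of a diazo compound to a nitrile: -9.7 kcal/mol, 33%; this step's own class, 134 steps: +6.8 kcal/mol, 55%. In this step's class the bonds have come within 3 points of the class's median in eight of ten or more of the steps: so much to allow for on a next step of the class; less far the less uphill that next step is.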